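`c1ccc([C:4](=[O:7])[N-:9][N+:8]#[C:6]c2ccoc2)cc1`

You start with the bonds to be made and broken among C4, O7, C6, N8 and N9, and you read them off this step: `c1ccc([C:4](=[O:7])[N-:9][N+:8]#[C:6]c2ccoc2)cc1>>c1ccc(-[c:4]2[o:7][c:6](-c3ccoc3)[n:8][n:9]2)cc1`. As drawn, from left to right, this step is a ring closure of an N-acyl nitrile imine to a 1,3,4-oxadiazole. What do you see in the reactant? A chain of five atoms runs O7, C4, N9, N8, C6. O7 is double-bonded to C4, and C4 is singly bonded to N9. N9 carries the formal negative charge. N8, its neighbour, carries the formal positive charge and a triple bond to C6. What sits at the two carbons? C4 bears a phenyl ring. C6 bears a furan ring, joined through a carbon one atom removed from the ring oxygen. And the product? It has no formal charges, and it holds a five-membered ring, with O7 between C4 and C6 and the two nitrogens side by side. Which bond is new? C6-O7 forms, and it links the two ends of the chain. No bond is lost outright. Which drawn bond orders change? C4-O7 drops to a single bond. N9-C4 rises to a double bond. C6-N8, triple in the reactant, is a double bond in the product. Every barrier is taken from the reactant at its lowest located minimum; all barriers rest on electronic energies from B3LYP-D3(BJ)/def2-SVP; a solvent model enters by single points alone, on the geometries optimised in the gas phase. From the gas phase to a conductor-like polarizable continuum model of acetonitrile this step's barrier goes from 6.6 kcal/mol to 7.3 kcal/mol; the shift with the change of medium is +0.7 kcal/mol. Across the 134 steps counted in this class, the shift of the barrier has +1.5 kcal/mol as its median and +0.6 kcal/mol to +1.9 kcal/mol as the span of eight in ten; this step belongs to those counted and lies within that span. Should a further step of the class come up, the barrier in the gas phase plus 1.5 kcal/mol serves as the estimate of the one in the conductor-like model of acetonitrile; the margin that goes with the estimate is 0.9 kcal/mol, the span's greatest distance from the median; the margin is on the shift alone, not on how true the continuum model is; with 0.9 kcal/mol of margin on 1.5 kcal/mol, eight cases of ten share the sign of the shift, while its size runs from +0.6 kcal/mol to +1.9 kcal/mol. With this step's own numbers the rule reads 6.6 kcal/mol plus 1.5 kcal/mol, or 8.1 kcal/mol, while the conductor-like model of acetonitrile gives 7.3 kcal/mol, and that leaves 0.8 kcal/mol, inside the margin; with nothing added the gap would be 0.7 kcal/mol: on this step the rule does worse than leaving the barrier as it is.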